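The forecaster could see the drawn structures, the bonds that change, the level, the medium and what was asked. It could see no number of the calculation: no energy, no length, no bond order. Worth remembering when I reread this.

The step as drawn: `C/[CH:3]=[CH:4]\[CH:1]=[O:6].C[C:9](c1ccccc1)=[CH2:2]>>C[C@@H:3]1[CH:4]=[CH:1][O:6][C@@:9](C)(c2ccccc2)[CH2:2]1`.

The step drawn here, read from left to right, is a hetero-Diels-Alder reaction of a heterodiene with an alkene.

Partner A is `C/[CH:3]=[CH:4]\[CH:1]=[O:6]`, which bears C1, C3, C4 and O6, and partner B is `[CH2:2]=[C:9](C)c1ccccc1`, which bears C2 and C9.

Reading the drawing, two bonds form, C3-C2 and O6-C9. C3-C4 drops to a single bond, C1-O6 drops to a single bond and C2-C9 drops to a single bond, while C4-C1 rises to a double bond. The product is a six-membered ring of C3, C4, C1, O6, C9 and C2, with the oxygen between C1 and C9. C3 bears a methyl group, C9 bears a methyl group and a phenyl group, and C2 is a methylene end.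

The forecaster reasoned that partner A would be the electron-poor partner and partner B the electron-rich one. It expected donation from the alkene into the heterodiene to be the main interaction. The forecaster argued that C2 would be the nucleophilic end of the alkene and C3 the electrophilic end of the heterodiene. It therefore expected C3-C2 to lead. Positive character should build on C9 as C2 donates. The forecaster reasoned that the phenyl and methyl groups would stabilise that charge. That carbon could then remain distant from the oxygen at the transition state. The forecaster expected O6-C9 to lag well behind and to form largely after the saddle point. It expected O6-C9 to stay clearly the longer of the two forming bonds. The forecaster judged the heterodiene not strongly activated and the alkene only moderately electron-rich. It expected the cis arrangement of the heterodiene to add a cost. From those points the forecaster guessed a figure for the barrier. The forecaster concluded that the saddle point would lie early on the path, with the oxygen-carbon bond barely begun and the carbon-carbon bond only partly formed.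

Now the saddle point. The transition state here is the exo one, with the reacting atoms in a ring of six atoms. Endo and exo go by the alkene's methyl group here, and not by its aryl group.

Start with the new carbon-carbon bond. The optimised structure has a C3-C2 distance of 1.94 Å at the transition state. The forecast of 2.05 Å for C3-C2 is 0.11 Å longer than the calculated value and counts as a hit.

The oxygen side comes next. Here the saddle point shows an O6-C9 distance of 2.55 Å. The forecast of 2.75 Å for O6-C9 is 0.20 Å longer than the calculated value.

For scale, the path ends with a C3-C2 distance of 1.54 Å at the product end of the path and an O6-C9 distance of 1.44 Å.

The bond orders are of Wiberg's kind, in the IAO basis, at B3LYP-D3(BJ)/def2-SVP. The forming bonds stand at a bond order of 0.54 for C3-C2 at the transition state and a bond order of 0.13 for O6-C9. Within partner A the saddle point has a bond order of 1.31 for C4-C1, a bond order of 1.32 for C3-C4 and a bond order of 1.60 for C1-O6. Partner B's alkene bond has a bond order of 1.38 for C2-C9.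

How far along does that put the new bonds? C3-C2 has covered 55% of the way to its product bond order, and O6-C9 has covered 15% of the way to its product bond order. The two forming bonds have made 34% of their change in bond order on average. The blind forecast that the transition state would be early holds: this is an early transition state.

As for the sequence, along the path C3-C2 changes before O6-C9. Along the path the bonds change in one stage.

That leaves the energy. Here the level is ωB97X-D/def2-TZVP//B3LYP-D3(BJ)/def2-SVP in the gas phase, energies are told in electronic energy with zero-point energy and a barrier is measured from the separated molecules, save where something else is named. The whole step comes with a reaction energy that comes to -26.4 kcal/mol between the separate, relaxed molecules of the two sides, in electronic energy with zero-point energy at ωB97X-D/def2-TZVP//B3LYP-D3(BJ)/def2-SVP in the gas phase.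

Next, how the climb divides between the partners. The 22.1 kcal/mol of electronic energy to distort partner A, the 11.0 kcal/mol of electronic energy to distort partner B and the electronic interaction energy of -19.1 kcal/mol between them add up to the barrier of 14.0 kcal/mol in electronic energy above the separated molecules at B3LYP-D3(BJ)/def2-SVP in the gas phase.

Then the height of the barrier. Level after level on the same structures (the saddle point and the minima on both sides, from B3LYP-D3(BJ)/def2-SVP), the barrier in electronic energy with zero-point energy above the separated molecules in the gas phase reads 15.9 kcal/mol at B3LYP-D3(BJ)/def2-SVP, 26.8 kcal/mol at B3LYP/6-31G(d), 15.9 kcal/mol at B3LYP-D3(BJ)/6-31G(d), 21.7 kcal/mol at ωB97X-D/6-311+G(d,p) and 23.5 kcal/mol at ωB97X-D/def2-TZVP. The blind forecast of 22.5 kcal/mol for the barrier in electronic energy with zero-point energy above the separated molecules at ωB97X-D/def2-TZVP//B3LYP-D3(BJ)/def2-SVP in the gas phase lies 1.0 kcal/mol under the calculated value and counts as a hit.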